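The reaction `CCC[C:8]#[N+:4][CH2-:1].CCN(C)[C:3]#[N:5]>>CCC[C:8]1=[N:4][CH2:1][N:5]=[C:3]1N(C)CC` has two bonds to make, C8-C3 and C1-N5, and none to break. As drawn, from left to right, this step is a 1,3-dipolar cycloaddition of a nitrile ylide to a cyano group. The nitrile ylide holds its three reacting atoms in a row: C8, N4 and C1. C8 bears a propyl group and a triple bond to N4, N4 carries a formal positive charge, and C1 is a methylene end with a formal negative charge. The other molecule has its cyano group, C3 triple-bonded to N5, on an amine nitrogen that bears one methyl and one ethyl group. C8-C3 joins the propyl-bearing carbon of the ylide to the cyano carbon, and C1-N5 joins the methylene end to the cyano nitrogen. The new bonds close a five-membered ring of C8, N4, C1, N5 and C3. In this ring C3 bears the amine nitrogen and a double bond to N5, C8 bears the propyl group and a double bond to N4, and C1 is a methylene group between the two ring nitrogens; the product carries no formal charges. Measured from the separated molecules, the two barriers share one level, B3LYP-D3(BJ)/def2-SVP, which also gave geometries and harmonic frequencies; each gas counts as ideal, 1 atm, 298.15 K; in this class two molecules meet at the saddle point. Zero-point energy, thermal enthalpy and entropy all change on the way up; the first two changes, and minus the temperature times the third, make the electronic barrier a free energy of activation. The electronic barrier of this step, 5.2 kcal/mol, becomes 19.3 kcal/mol in free energy: the correction amounts to +14.1 kcal/mol. +13.3 kcal/mol is the entropy term by itself: where two molecules moved and turned freely, one unit does so at the saddle point, and the rest has become vibration. 34 steps counted for the class: a median correction of +13.3 kcal/mol, four in five between +12.7 kcal/mol and +14.2 kcal/mol; this step's correction lies inside that range. Expect a further step's barrier in free energy to be its electronic barrier plus 13.3 kcal/mol, with a margin of 0.9 kcal/mol, as in at least four of five counted steps of the class. Checked on this step itself: 18.5 kcal/mol from the rule, 19.3 kcal/mol from the calculation, a distance of 0.8 kcal/mol, inside the margin.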